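Groups at the reacting atoms, read off the drawing: `CCOC(=O)C[C@@H:8]([CH2:5]C)[O:1][C:3](SC)=[S:2]>>CCOC(=O)C/[CH:8]=[CH:5]/C.CS[C:3](=[O:1])[SH:2]`. As drawn, from left to right, this step is a Chugaev elimination. C8 is a stereocentre and carries one hydrogen, O1, C5 and a methylene group that leads on to the ethyl ester. C5 is a methylene carbon bearing a methyl group and two hydrogens, one of them H5. O1 links C8 to C3, and C3 bears S2 as a thione sulfur along with a methylthio group. Three drawn bond changes make up the step: H5-C5 breaks, C8-O1 breaks, and the new bond H5-S2 forms. At the saddle point the reacting atoms form a ring of six atoms. In the first product, C5-C8 has risen to a double bond, drawn trans, with C5 now bearing one hydrogen and the methyl group, and C8 one hydrogen and the methylene group. In the second product, O1-C3 has risen to a double bond and C3-S2 has dropped to a single bond, with S2 now bearing the former H5. The geometries come from B3LYP-D3(BJ)/def2-SVP; the barriers, electronic energies in the gas phase, count from the reactant at its lowest located minimum. At M06-2X/def2-TZVP this step's barrier is 44.0 kcal/mol, at ωB97M-V/def2-TZVP 42.7 kcal/mol: a move by -1.3 kcal/mol. The moves of 224 steps computed alike in its class have the median -1.6 kcal/mol; eight of ten moves range from -2.0 kcal/mol to -1.1 kcal/mol: this step lies inside that span. The ωB97M-V/def2-TZVP barrier of a next step computed alike is estimated from its M06-2X/def2-TZVP barrier by adding the class's median, and 0.5 kcal/mol is the allowance: of the steps counted, eight of ten or more bear that out. Taken as it is, this step's barrier at M06-2X/def2-TZVP misses the one at ωB97M-V/def2-TZVP by 1.3 kcal/mol; adding the median gives 42.4 kcal/mol and leaves 0.3 kcal/mol: within the allowance. The 224 steps counted include this step.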